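Reading the drawing first, for later me: `C1C[N+:8]([O-:7])=[CH:4]C1.C[C:9](CO)=[CH2:2]>>C[C@@:9]1(CO)[C@@H:4]2CCC[N:8]2[O:7][CH2:2]1`. In the nitrone `[O-:7][N+:8]1=[CH:4]CCC1`, C4 is a ring carbon with one hydrogen, double-bonded to N8. N8 carries O7 and the positive formal charge, and O7 has the negative one. In the alkene `[CH2:2]=[C:9](C)CO`, C2 is a bare methylene end, and its neighbour C9 holds a methyl group and a hydroxymethyl group. C4-C9 and O7-C2 form in the same step. C4-N8 drops to a single bond, and C9-C2 drops to a single bond. The product `C[C@:9]1(CO)[CH2:2][O:7][N:8]2CCC[C@H:4]21` has two fused five-membered rings. In it, C9 is bonded to four carbons.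

As drawn, from left to right, this step is a 1,3-dipolar cycloaddition of a nitrone to an alkene.

From the structures one would expect the new bond to C9 to cost something, since that carbon would become quaternary. The forecaster reasoned that the alkene was only weakly activated. The forecaster expected the barrier to be set mostly by distorting both partners toward the transition state. The forecaster reasoned that two pi bonds traded for two sigma bonds should release energy. It expected the new bicyclic skeleton and the quaternary carbon to temper that release.

What follows is electronic energy at ωB97M-V/def2-TZVP on geometries from B3LYP-D3(BJ)/def2-SVP in the gas phase, with each barrier counted from the separated molecules, wherever nothing else is named. How high is the saddle point? The calculation finds a barrier that comes to 16.0 kcal/mol above the separated molecules, in electronic energy at ωB97M-V/def2-TZVP//B3LYP-D3(BJ)/def2-SVP in the gas phase. As to the height of the climb, the blind forecast of 15.0 kcal/mol for the barrier in electronic energy above the separated molecules at ωB97M-V/def2-TZVP//B3LYP-D3(BJ)/def2-SVP in the gas phase turned out 1.0 kcal/mol too low, which counts as a hit.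

Now the kinds of energy, one at a time. Zero-point energy is the energy of vibration that a molecule keeps even in its lowest vibrational state. With it included, the saddle point stands at a barrier that comes to 17.7 kcal/mol above the separated molecules, in electronic energy with zero-point energy at ωB97M-V/def2-TZVP//B3LYP-D3(BJ)/def2-SVP in the gas phase. Enthalpy brings a barrier that comes to 16.9 kcal/mol above the separated molecules, in enthalpy at ωB97M-V/def2-TZVP//B3LYP-D3(BJ)/def2-SVP in the gas phase. Free energy brings a barrier that comes to 31.2 kcal/mol above the separated molecules, in free energy (harmonic, 1 atm) at ωB97M-V/def2-TZVP//B3LYP-D3(BJ)/def2-SVP in the gas phase. The low-mode treatment gives a barrier that comes to 31.5 kcal/mol above the separated molecules, in free energy (low modes after Grimme, 1 atm) at ωB97M-V/def2-TZVP//B3LYP-D3(BJ)/def2-SVP in the gas phase. Changing the standard state gives a barrier that comes to 29.3 kcal/mol above the separated molecules, in free energy (harmonic, 1 M) at ωB97M-V/def2-TZVP//B3LYP-D3(BJ)/def2-SVP in the gas phase. With both changes in place, the figure is a barrier that comes to 29.6 kcal/mol above the separated molecules, in free energy (low modes after Grimme, 1 M) at ωB97M-V/def2-TZVP//B3LYP-D3(BJ)/def2-SVP in the gas phase.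

Next, the starting point of the count. The partners also form a complex, the minimum at the reactant end of the path. Counted from that complex, the calculation has a barrier that comes to 27.5 kcal/mol above the complex of the two partners, in electronic energy at ωB97M-V/def2-TZVP//B3LYP-D3(BJ)/def2-SVP in the gas phase. In free energy, the same start gives a barrier that comes to 31.3 kcal/mol above the complex of the two partners, in free energy (harmonic, 1 atm) at ωB97M-V/def2-TZVP//B3LYP-D3(BJ)/def2-SVP in the gas phase. With the low-mode treatment, it gives a barrier that comes to 29.8 kcal/mol above the complex of the two partners, in free energy (low modes after Grimme, 1 atm) at ωB97M-V/def2-TZVP//B3LYP-D3(BJ)/def2-SVP in the gas phase.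

Now where the step leads. The step has a reaction energy of -28.5 kcal/mol between the separate, relaxed molecules of the two sides, in electronic energy at ωB97M-V/def2-TZVP//B3LYP-D3(BJ)/def2-SVP in the gas phase. The blind forecast of -31.0 kcal/mol for the reaction energy in electronic energy between the separate, relaxed molecules of the two sides at ωB97M-V/def2-TZVP//B3LYP-D3(BJ)/def2-SVP in the gas phase turned out 2.5 kcal/mol too low. The path has a reaction energy of -16.4 kcal/mol between the minima at the two ends of the path, in electronic energy at ωB97M-V/def2-TZVP//B3LYP-D3(BJ)/def2-SVP in the gas phase. Its companion figure is a reaction energy of -9.1 kcal/mol between the minima at the two ends of the path, in electronic energy at B3LYP-D3(BJ)/def2-SVP in the gas phase.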